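Which groups sit on or next to the reacting atoms of `CC=[C:7]=[O:8].CC(C)(C)[CH:4]=[C:1]=O>>C/C=[C:7]1/[O:8][C:1](=O)[C@@H:4]1C(C)(C)C`? C4 bears a tert-butyl group and one hydrogen, and it is doubly bonded to C1. C1 carries no group at all: its second double bond goes to an oxygen that keeps no label here. C7 also carries no group of its own. One of its double bonds goes to O8, the other to an unlabelled carbon that bears a methyl group and one hydrogen. The tert-butyl group thus stands directly on a reacting atom, and the methyl group stands one carbon away from one.

What are the two molecules? Each has a central carbon with two double bonds, one to carbon and one to oxygen: C7 in `CC=C=O` and C1 in `CC(C)(C)C=C=O`.

The step drawn here, read from left to right, is a [2+2] cycloaddition of two ketenes to a 4-alkylidene beta-lactone (the diketene type).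

Which new bonds join the two molecules? Two bonds form. C4-C7 is a new bond from the carbon bearing the tert-butyl group to the central carbon of the methyl-bearing partner. C1-O8 is a new bond from the central carbon of the tert-butyl-bearing partner to the oxygen of the other molecule.

What becomes of the old double bonds? C4-C1 drops to a single bond. C7-O8 drops to a single bond. Neither is lost, and nothing breaks in this step. The double bond between C7 and the methyl-bearing carbon stays as drawn, and so does the double bond between C1 and its unlabelled oxygen.

What does the product look like? `C/C=[C:7]1/[O:8][C:1](=O)[C@@H:4]1C(C)(C)C` holds a four-membered ring made of C4, C7, O8 and C1. O8 is the ring oxygen, linking C7 and C1. C1 is now a carbonyl carbon, with its oxygen outside the ring. C7 carries the ethylidene group, whose double bond also lies outside the ring and is drawn with a defined geometry. C4 is a ring carbon between C1 and C7, still bearing its tert-butyl group and its hydrogen, and it is drawn as a stereocentre with one defined configuration.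

A bond's progress is the share made of its change in Wiberg bond order from end to end of the path; the energies, electronic, in the gas phase, at B3LYP-D3(BJ)/def2-SVP, count from the complex of the two partners. The barrier comes to 22.9 kcal/mol, the reaction energy to -27.5 kcal/mol. The saddle point in numbers: C4-C7 1.62 Å (bond order 0.75) and C1-O8 2.43 Å (bond order 0.14). There the two forming bonds have come 45% of their way on the mean; in its class, 251 steps computed alike, the median is 33% and eight of ten lie between 26% and 44%: this step lies at the upper edge of that span, within a point of its end. Halved at the median of their reaction energies, -30.8 kcal/mol, these steps show a median of 28% at the saddle points of the more downhill half and of 39% in the other half: in this class the bonds have come less far at the saddle points of the more downhill steps; this step is of the less downhill half. From class to class: of the 87 classes computed alike, the third whose median reaction energies are the most downhill (-107.9 kcal/mol to -31.5 kcal/mol) has its classes' saddle points at a median of 27%, the middle third 39%, the third at the uphill end (-9.5 kcal/mol to +39.7 kcal/mol) 51%; this step's class, at -30.8 kcal/mol, is of the middle third; for related steps textbooks know this direction, the more downhill the earlier the saddle point, as the Hammond postulate. Over the steps of this step's class the bond in C4-C7's place is the further along at the saddle point in 97 of every 100, the one in C1-O8's place in 0; in 3 the two are level or no call can be made; in this step C4-C7 is the further along. In this step's class the bonds have come within 11 points of the class's median in eight of ten or more of the steps: so much to allow for on a next step of the class; less far the more downhill that next step is.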